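`C[CH:6]=[N+:8]=[N-:1].C/[CH:9]=[N:7]/C`

Good morning, everyone. Start with a ring of five atoms: C6, N8, N1, N7 and C9. These are the atoms among which the bonds change, and you will keep your eye on them through this whole case. Here is the reaction as drawn: `C[CH:6]=[N+:8]=[N-:1].C/[CH:9]=[N:7]/C>>C[C@@H:6]1[N:8]=[N:1][N:7](C)[C@H:9]1C`

As drawn, from left to right, this step is a 1,3-dipolar cycloaddition of a diazo compound to an imine.

Read the left side with me. In the diazo compound `C[CH:6]=[N+:8]=[N-:1]`, C6 carries a methyl group and one hydrogen, and it is joined to N8, which bears the formal plus charge. N1 stands at the end of that chain and bears the formal minus charge. In the imine `C/[CH:9]=[N:7]/C`, C9 carries a methyl group and one hydrogen, and a double bond joins it to N7. N7 carries a methyl group of its own.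

Now go to the right side of the arrow, where you find `C[C@@H:6]1[N:8]=[N:1][N:7](C)[C@H:9]1C`. Take the atoms in turn. C6 is now bonded to C9, and N1 is now bonded to N7, so two bonds form: C6-C9 and N1-N7. C6-N8 drops to a single bond, and C9-N7 drops to a single bond as well. N8 and N1 are drawn with a double bond on both sides of the arrow. The formal charges on N8 and N1 are gone, and C6 and C9 are both drawn as stereocentres. Each methyl group stays on the atom that carried it.

Before any energy enters, one convention: unless something else is named, an energy here is an electronic energy at B3LYP-D3(BJ)/def2-SVP in the gas phase, and a barrier is counted from the complex of the two partners. And for the bonds, the bond orders are of Wiberg's kind, in the IAO basis.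

How long are C6-C9 and N1-N7 at a point near the start of the stretch in which the bonds change? 2% into the stretch of the path in which the bonds change, the electronic energy at B3LYP-D3(BJ)/def2-SVP in the gas phase stands at 8.2 kcal/mol above the complex of the two partners; C6-C9 is 2.58 Å long (bond order 0.07), N1-N7 is 2.59 Å long (0.04).

Where does the transition state lie? The transition state comes at 39% of the stretch of the path in which the bonds change. Judged by how far the bond changes have come at the transition state, 36% on average (under 40% early, over 60% late), the transition state is early; the per cent of the stretch says where it lies on the way, which is another measure.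

How high does it stand? The calculation gives a barrier of 19.5 kcal/mol in electronic energy above the complex of the two partners at B3LYP-D3(BJ)/def2-SVP in the gas phase. Next to it stands a barrier of 21.1 kcal/mol in electronic energy above the complex of the two partners at ωB97M-V/def2-TZVP//B3LYP-D3(BJ)/def2-SVP in the gas phase. The path has a single stage.

Where do C6-C9 and N1-N7 stand at the next point you should look at? 51% into the stretch of the path in which the bonds change, the electronic energy at B3LYP-D3(BJ)/def2-SVP in the gas phase stands at 16.1 kcal/mol above the complex of the two partners; C6-C9 is 1.91 Å long (bond order 0.66), N1-N7 is 2.09 Å long (0.48).

The point at 51% of that stretch is not the path's end: its energy stands 40.8 kcal/mol above the minimum at the product end of the path. For the step as a whole, the calculation finds a reaction energy in electronic energy between the minima at the two ends of the path at B3LYP-D3(BJ)/def2-SVP in the gas phase that comes to -24.7 kcal/mol.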